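Start with the groups on the reacting atoms of the reactant `C/[CH:1]=[CH:3]\[CH2:8][O:9]/[CH:2]=[CH:5]/c1ccc(C#N)cc1`. C1 carries a methyl group, C5 carries a benzene ring with a cyano group at its far end, and O9 links C8 to C2. C1 and C3 share one double bond, with the cis geometry as drawn, and C2 and C5 share the other.

The step as drawn is `C/[CH:1]=[CH:3]\[CH2:8][O:9]/[CH:2]=[CH:5]/c1ccc(C#N)cc1>>C[C@H:1]([CH:3]=[CH2:8])[C@@H:5](c1ccc(C#N)cc1)[CH:2]=[O:9]`. As drawn, from left to right, this step is a Claisen-type [3,3]-sigmatropic rearrangement of an allyl vinyl or allyl aryl ether, sulfide or amine.

The new bond is C5-C1, and O9-C8 breaks. In the same step C2-O9 rises to a double bond and C8-C3 rises to a double bond, while C5-C2 and C3-C1 each drop to a single bond. At the transition state the six reacting atoms form a ring in a chair shape.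

From the structures one would expect the ring on C5 to ease the barrier a little by helping a polarized transition state. The forecaster expected the methyl group on C1 and the cis geometry to push the barrier up slightly. The forecaster reasoned that trading a carbon-carbon pi bond and a carbon-oxygen single bond for a carbon-oxygen pi bond and a carbon-carbon single bond should pay well. It thought the lost conjugation of the ring and the two adjacent stereocentres would trim that gain back.

For everything below, energies are given in electronic energy at ωB97M-V/def2-TZVP//B3LYP-D3(BJ)/def2-SVP in the gas phase and a barrier is counted from the reactant at its lowest located minimum, unless something else is named. The calculation finds a barrier of 31.4 kcal/mol above the reactant at its lowest located minimum, in electronic energy at ωB97M-V/def2-TZVP//B3LYP-D3(BJ)/def2-SVP in the gas phase. The blind forecast of 28.0 kcal/mol for the barrier in electronic energy above the reactant at its lowest located minimum at ωB97M-V/def2-TZVP//B3LYP-D3(BJ)/def2-SVP in the gas phase lies 3.4 kcal/mol under the calculated value.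

A chemist planning a reaction may meet other figures for this same saddle point. The next kind of energy brings a barrier of 29.8 kcal/mol above the reactant at its lowest located minimum, in electronic energy with zero-point energy at ωB97M-V/def2-TZVP//B3LYP-D3(BJ)/def2-SVP in the gas phase. The enthalpy of activation is the enthalpy gap between the saddle point and the reactant: the electronic energy gap plus the zero-point and thermal energy of motion. Here that gap is a barrier of 29.4 kcal/mol above the reactant at its lowest located minimum, in enthalpy at ωB97M-V/def2-TZVP//B3LYP-D3(BJ)/def2-SVP in the gas phase. Free energy comes to a barrier of 32.5 kcal/mol above the reactant at its lowest located minimum, in free energy (harmonic, 1 atm) at ωB97M-V/def2-TZVP//B3LYP-D3(BJ)/def2-SVP in the gas phase. A different handling of the soft vibrations brings a barrier of 31.2 kcal/mol above the reactant at its lowest located minimum, in free energy (low modes after Grimme, 1 atm) at ωB97M-V/def2-TZVP//B3LYP-D3(BJ)/def2-SVP in the gas phase. A change of standard state gives a barrier of 32.5 kcal/mol above the reactant at its lowest located minimum, in free energy (harmonic, 1 M) at ωB97M-V/def2-TZVP//B3LYP-D3(BJ)/def2-SVP in the gas phase, and for the soft-vibration handling a barrier of 31.2 kcal/mol above the reactant at its lowest located minimum, in free energy (low modes after Grimme, 1 M) at ωB97M-V/def2-TZVP//B3LYP-D3(BJ)/def2-SVP in the gas phase.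

A barrier also needs a starting point. The other one here is the end of the path itself, which yields a barrier of 30.6 kcal/mol above the minimum at the reactant end of the path, in electronic energy at ωB97M-V/def2-TZVP//B3LYP-D3(BJ)/def2-SVP in the gas phase.

That leaves where the step leads, to the aldehyde `C=C[C@@H](C)[C@H](C=O)c1ccc(C#N)cc1`. The path shows a -11.0 kcal/mol reaction energy between the minima at the two ends of the path, in electronic energy at ωB97M-V/def2-TZVP//B3LYP-D3(BJ)/def2-SVP in the gas phase. The geometry method shows a -7.3 kcal/mol reaction energy between the minima at the two ends of the path, in electronic energy at B3LYP-D3(BJ)/def2-SVP in the gas phase. The calculation also has a -13.8 kcal/mol reaction energy between the reactant and the product, each at its lowest located minimum, in electronic energy at ωB97M-V/def2-TZVP//B3LYP-D3(BJ)/def2-SVP in the gas phase. The blind forecast of -15.0 kcal/mol for the reaction energy in electronic energy between the reactant and the product, each at its lowest located minimum at ωB97M-V/def2-TZVP//B3LYP-D3(BJ)/def2-SVP in the gas phase lies 1.2 kcal/mol under the calculated value and counts as a hit.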